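`C[SiH:6](C)[C@H:2]1[CH:9]=[CH:3][CH:8]=[C:7]1c1ccoc1`

Look first at the ring as drawn, and tell me what you see. It has five carbons. C2 carries a hydrogen and a dimethylsilyl group, and that silicon keeps a hydrogen of its own. On one side of C2 stands C7, which bears a furan ring and has a double bond to C8. On the other side stands C9, which carries a hydrogen and has a double bond to C3.

Here is the step as drawn: `C[SiH:6](C)[C@H:2]1[CH:9]=[CH:3][CH:8]=[C:7]1c1ccoc1>>C[SiH:6](C)[C@@H:9]1[CH:2]=[C:7](c2ccoc2)[CH:8]=[CH:3]1`.

As drawn, from left to right, this step is a [1,5]-sigmatropic shift of a silyl group around a cyclopentadiene ring.

What has to change? The silicon leaves C2 and ends up on C9, its neighbour in the ring. Si6-C9 forms and Si6-C2 breaks. The ring's bonds have to change as well. C2-C7 rises to a double bond and C3-C8 rises to a double bond. C9-C3 drops to a single bond and C8-C7 drops to a single bond. The furan ring stays on C7 throughout, and in the product C2 stands between the carbon with the silicon and the carbon with the furan ring.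

So you have two questions. How high is the saddle point between these two structures, and how does that number differ from one level to another? The saddle point and the minima on both sides were optimised at B3LYP-D3(BJ)/def2-SVP, and every other level you meet here is a single point on those geometries. What follows is electronic energy at B3LYP-D3(BJ)/def2-SVP in the gas phase wherever nothing else is named, with each barrier counted from the reactant at its lowest located minimum.

Start with the shifts, one level at a time. Set against B3LYP-D3(BJ)/def2-SVP, M06-2X/6-311+G(d,p)//B3LYP-D3(BJ)/def2-SVP lowers the barrier, counted from the reactant at its lowest located minimum, by 1.9 kcal/mol, both in electronic energy in the gas phase. Take a second level: set against B3LYP-D3(BJ)/def2-SVP, PBE0-D3(BJ)/def2-SVP//B3LYP-D3(BJ)/def2-SVP lowers the barrier, counted from the reactant at its lowest located minimum, by 2.4 kcal/mol, both in electronic energy in the gas phase. And the third? Set against B3LYP-D3(BJ)/def2-SVP, ωB97X-D/def2-TZVP//B3LYP-D3(BJ)/def2-SVP moves the barrier, counted from the reactant at its lowest located minimum, by 0.8 kcal/mol, which counts as about the same, both in electronic energy in the gas phase.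

What, then, are the barriers themselves? In the calculation, with the saddle point and the minima on both sides kept as optimised at B3LYP-D3(BJ)/def2-SVP, the barrier in electronic energy above the reactant at its lowest located minimum in the gas phase comes to 16.5 kcal/mol at B3LYP-D3(BJ)/def2-SVP, 14.6 kcal/mol at M06-2X/6-311+G(d,p), 14.1 kcal/mol at PBE0-D3(BJ)/def2-SVP and 15.7 kcal/mol at ωB97X-D/def2-TZVP.

Now turn to the two ends of the step. What separates the relaxed product from the relaxed reactant? The geometry's own level gives a reaction energy of 1.8 kcal/mol in electronic energy between the separate, relaxed molecules of the two sides at B3LYP-D3(BJ)/def2-SVP in the gas phase. The first single point has a reaction energy of 1.6 kcal/mol in electronic energy between the separate, relaxed molecules of the two sides at M06-2X/6-311+G(d,p)//B3LYP-D3(BJ)/def2-SVP in the gas phase. From the second you get a reaction energy of 1.7 kcal/mol in electronic energy between the separate, relaxed molecules of the two sides at PBE0-D3(BJ)/def2-SVP//B3LYP-D3(BJ)/def2-SVP in the gas phase. The third single point gives a reaction energy of 1.2 kcal/mol in electronic energy between the separate, relaxed molecules of the two sides at ωB97X-D/def2-TZVP//B3LYP-D3(BJ)/def2-SVP in the gas phase.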